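The groups at the reacting atoms can be read directly from the drawing of the step, `[CH:4]#[N+:5][NH-:9].c1cc([C:6]#[CH:7])ccn1>>c1cc(-[c:6]2[cH:4][n:5][nH:9][cH:7]2)ccn1`: C4, N9 and C7 each carry one hydrogen, and C6 carries a pyridine ring. The step drawn here, read from left to right, is a 1,3-dipolar cycloaddition of a nitrile imine to an alkyne. One reactant, `[CH:4]#[N+:5][NH-:9]`, is a chain of three heavy atoms: C4 is triply bonded to N5, which bears the formal positive charge, and N5 is singly bonded to N9, which bears the formal negative charge. The other reactant, `c1cc([C:6]#[CH:7])ccn1`, is a pyridine with an ethynyl group para to the ring nitrogen; C6 is the inner alkyne carbon, bonded to the pyridine ring, and C7 is the terminal alkyne carbon. The product, `c1cc(-[c:6]2[cH:4][n:5][nH:9][cH:7]2)ccn1`, is a neutral molecule in which a pyrazole ring is joined to the pyridine ring through C6. Two bonds are new on the product side: C4-C6 joins carbon to carbon, and N9-C7 joins nitrogen to the terminal alkyne carbon. Together they close the five-membered ring. In the reactants C4-N5 and C6-C7 are triple bonds; in the product each of these atom pairs is a bond of the ring. Only the level of the energy changes: the geometries are those of B3LYP-D3(BJ)/def2-SVP; all energies are electronic energies in the gas phase; by reaction energy is meant the difference between the separate, relaxed molecules of the two sides. For this step the calculation gives a reaction energy of -108.6 kcal/mol at M06-2X/def2-TZVP and of -111.6 kcal/mol at ωB97M-V/def2-TZVP: a shift of -3.0 kcal/mol. Within the class, over 384 counted steps, shifts run from -5.1 kcal/mol to -3.1 kcal/mol in eight cases of ten, with a median of -4.0 kcal/mol; this step is among those counted and lies over that span. As to a further step of the class, its reaction energy at M06-2X/def2-TZVP less 4.0 kcal/mol stands for the one at ωB97M-V/def2-TZVP, usually to within 1.1 kcal/mol (how far the span above reaches from its median); that margin is on the change of level alone. For this step the rule yields -108.6 kcal/mol less 4.0 kcal/mol, that is -112.6 kcal/mol, where ωB97M-V/def2-TZVP gives -111.6 kcal/mol, a gap of 1.0 kcal/mol, inside the margin; a step beyond the span's end nearer the median can still lie inside the margin, which is the span's longer side.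

How often such an estimate holds was counted on some computed cases of the class; for further cases it may hold less often.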